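`FC(F)(F)[CH2:8][CH2:1][O:9][CH:5]=[O:2]>>[OH:2][CH:5]=[O:9].FC(F)(F)[CH:8]=[CH2:1]`

The reactant is a formate ester of an alcohol whose chain ends in a trifluoromethyl group; the products are formic acid and an alkene that keeps the trifluoromethyl group. Three bonds make up the drawn change: H8-O2 forms, H8-C8 breaks and C1-O9 breaks. In the calculation, at the product end of the path the product molecules lie side by side in one complex.

Bond by bond, the Wiberg order (IAO basis, at B3LYP-D3(BJ)/def2-SVP) at the reactant end of the path, then at the transition state, then at the product end: H8-O2 0.00, 0.45, 0.82; H8-C8 0.93, 0.38, 0.01; C1-O9 0.92, 0.46, 0.01; C8-C1 1.00, 1.32, 1.95; O9-C5 1.11, 1.49, 1.82; C5-O2 1.82, 1.44, 1.13.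

Over the bonds that form or break (H8-O2, H8-C8 and C1-O9), and not over those that only change their order, the synchronicity at the transition state comes to 0.96; at 1 all of them would have gone through the same share of their change in bond order.

H8-C8 and H8-O2 make up 51% and 48% of the stretching of the three forming and breaking bonds in the transition state's imaginary mode (1548i cm-1): the largest shares.

Atom by atom, the IAO charge, at B3LYP-D3(BJ)/def2-SVP, in e at the reactant end of the path, the transition state, the product end: H8 0.17, 0.29, 0.35; C8 -0.30, -0.41, -0.19; C1 -0.05, -0.04, -0.26; O9 -0.33, -0.40, -0.44; C5 0.40, 0.42, 0.41; O2 -0.44, -0.43, -0.45.

C8 is the carbon that carries the trifluoromethyl group, and C1, the methylene carbon bound to the ester oxygen, sits next to it. For this carbon the calculation shows that C8 is more negative at the transition state than at either end of the path: by 0.11 e than at the reactant end, by 0.22 e than at the product end.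

H8 is the hydrogen that starts on C8 and ends on the oxygen drawn as the carbonyl oxygen of the formate group. As for this hydrogen, on the way to the transition state H8 has become more positive by 0.12 e: the largest such shift among the named atoms.

Added up over the changing bonds that end at one atom, the Wiberg orders at the reactant end of the path, at the transition state and at the product end come to: C8 (H8-C8 and C8-C1): 1.93, 1.70, 1.96, lowest at the transition state; H8 (H8-O2 and H8-C8): 0.93, 0.83, 0.83, at the transition state neither lowest nor highest by as much as 0.10.

Where a labelled atom with two or more changing bonds is more negative at the transition state than at either end of the path, the sum of these bonds' orders is lowest at the transition state, by 0.10 or more against both ends, in 95 of every 100 such atoms in the steps computed for this set as this one was, neither lowest nor highest by that much in 5, and highest in 0; C8 belongs to the 95 with the lowest sum at the transition state.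

With the reacting atoms of the ester closed into a ring of six atoms at the transition state, the computed energy of the step is a barrier of 50.8 kcal/mol in electronic energy above the reactant at its lowest located minimum at ωB97M-V/def2-TZVP//B3LYP-D3(BJ)/def2-SVP in the gas phase.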